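A: The forecaster saw the drawn structures and the bonds that change, and it saw no number of the calculation. The step as drawn: `c1c(F)c(ccc1C)C(N1c2[c:3]([cH:1][c:5](NS(=O)(=O)c3cc(c(cc3OC)C)Cl)cc2)CCC1)=O.[CH3:9]>>c1(C(N2C3=CC=[C:5](NS(c4cc(c(C)cc4OC)Cl)(=O)=O)[C@H:1]([CH3:9])[C:3]3CCC2)=O)ccc(C)cc1F`

A: The change drawn is an attack of a small carbon radical at a ring carbon of a six-membered aromatic ring.

B: Which atoms matter?

A: C1 is a ring CH between C3 and C5. C5 carries the sulfonamide nitrogen, and C3 carries the saturated ring. C1-C9 forms, and the drawn product has C3-C1 and C5-C1 as single bonds.

B: What did the forecaster make of the adduct?

A: The forecaster reasoned that the odd electron would spread over C3, C5 and the ring carbon para to C1.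

B: Would that help this site?

A: It thought so. The forecaster argued that the nitrogen on C5 should stabilise adjacent radical density, though the sulfonyl group should weaken that donation. It expected mild stabilisation from the alkyl substituent on C3.

B: And the height of the barrier?

A: The forecaster reasoned that methyl addition to plain benzene was the reference. It expected the radical-stabilising substituents to lower the barrier below that reference. It expected dispersion attraction to this large, polarisable molecule to lower it too.

B: What about the transition state?

A: The forecaster reasoned that a strong new carbon-carbon bond and a delocalised electron should make the step moderately exothermic. It expected an early transition state with a fairly long forming bond. It guessed one value for the barrier and one for C1-C9.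

B: What stands behind the energies?

A: Values are gas-phase electronic energy, measured from the isolated molecules. The origin of the energies and coordinates is OrbMol v2, which is a neural network potential.

B: How high does the barrier lie?

A: The calculation shows a 6.4 kcal/mol barrier; the blind forecast of 6.5 kcal/mol for the barrier lies 0.1 kcal/mol over the calculated value. The barrier rests on one starting conformer.

B: And the ring bonds at C1?

A: The reactant geometry has C3-C1 at 1.39 Å in the path's first minimum and C5-C1 at 1.38 Å at the path's start.

B: At the transition state?

A: There the ring shows C3-C1 measuring 1.42 Å in the transition structure and C5-C1 at 1.41 Å at the transition state.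

B: And in the product?

A: The optimised product has a C3-C1 separation of 1.51 Å at the end of the path, C5-C1 at 1.50 Å at the product end of the path and C1-C9 at 1.55 Å in the path's last minimum.

B: Now the forming bond at the saddle point.

A: The computed structure has C1-C9 at 2.21 Å in the transition structure; the guess of 2.30 Å for C1-C9 is 0.09 Å longer than the calculated value. The potential stands in for ωB97M-V in def2-TZVPD. To match DFT on similar steps, the energy of the separated reactants was raised by four tenths of a kcal/mol.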